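In `CC(C)/[CH:3]=[S+:6]/[O-:9].Clc1ccc([C:1]#[CH:4])cc1>>CC(C)[C@@H:3]1[S:6][O:9][CH:4]=[C:1]1c1ccc(Cl)cc1` the two bonds to be made are C3-C1 and O9-C4. C3 is the sulfine carbon that carries the isopropyl group, and C1 is the alkyne carbon that carries the chlorophenyl ring. O9 is the sulfine oxygen, and C4 is the terminal alkyne carbon with its hydrogen. C3-S6, drawn double in `CC(C)/[CH:3]=[S+:6]/[O-:9]`, drops to a single bond. C1-C4, a triple bond in `C#Cc1ccc(Cl)cc1`, stands as a double bond in the product. The drawing shows no bond broken outright: S6 stays bonded to C3 and to O9, and the formal charges on S6 and O9 are gone.

The step drawn here, read from left to right, is a 1,3-dipolar cycloaddition of a sulfine (a thiocarbonyl oxide) to an alkyne.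

Where does the saddle point come from? It and the minima on both sides were optimised at B3LYP-D3(BJ)/def2-SVP, in the gas phase. At this saddle point the reacting atoms C3, S6, O9, C4 and C1 form a ring of five atoms.

How high does it stand? For the energies, barriers are counted from the separated molecules; unless something else is named they are given in electronic energy, in the gas phase, at B3LYP-D3(BJ)/def2-SVP. The calculation finds a barrier in electronic energy above the separated molecules at B3LYP-D3(BJ)/def2-SVP in the gas phase that comes to 9.8 kcal/mol.

What do other levels give for this saddle point? Each of them is a single point on the optimised structures. With the dispersion term left out, the step has a barrier in electronic energy above the separated molecules at B3LYP/def2-SVP//B3LYP-D3(BJ)/def2-SVP in the gas phase that comes to 20.2 kcal/mol. With another functional and another basis set, it has a barrier in electronic energy above the separated molecules at PBE0-D3(BJ)/def2-TZVP//B3LYP-D3(BJ)/def2-SVP in the gas phase that comes to 17.3 kcal/mol.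

What lies between the two ends of the step? From the separate molecules to the ring `CC(C)[C@@H]1SOC=C1c1ccc(Cl)cc1`, the level of the optimisation gives a -65.9 kcal/mol reaction energy in electronic energy between the separate, relaxed molecules of the two sides at B3LYP-D3(BJ)/def2-SVP in the gas phase. Leaving out the dispersion term, the calculation arrives at a -55.7 kcal/mol reaction energy in electronic energy between the separate, relaxed molecules of the two sides at B3LYP/def2-SVP//B3LYP-D3(BJ)/def2-SVP in the gas phase. The remaining level gives a -54.9 kcal/mol reaction energy in electronic energy between the separate, relaxed molecules of the two sides at PBE0-D3(BJ)/def2-TZVP//B3LYP-D3(BJ)/def2-SVP in the gas phase.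

How large are the shifts in the barrier? At B3LYP-D3(BJ)/def2-SVP, in electronic energy, the D3(BJ) dispersion term lowers the barrier, counted from the separated molecules, by 10.4 kcal/mol. For the other functional and basis set, set against B3LYP-D3(BJ)/def2-SVP, PBE0-D3(BJ)/def2-TZVP//B3LYP-D3(BJ)/def2-SVP raises the barrier, counted from the separated molecules, by 7.5 kcal/mol, both in electronic energy in the gas phase. Outside that comparison, ωB97M-V/def2-TZVP, which benchmarks usually find more accurate, gives this step a barrier of 21.2 kcal/mol and a reaction energy of -52.4 kcal/mol on the same geometries.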